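`COC(=O)C[N:8](C)C.C[CH2:3][F:1]`

Start with what sits on the reacting atoms. N8 is a tertiary amine nitrogen: it carries two methyl groups and a methylene that leads on to a methyl ester. C3 is a methylene carbon, with a methyl group on one side and F1 on the other. The reaction as drawn is `COC(=O)C[N:8](C)C.C[CH2:3][F:1]>>COC(=O)C[N+:8](C)(C)[CH2:3]C.[F-:1]`. As drawn, from left to right, this step is a Menshutkin reaction (an amine with an alkyl halide). N8-C3 forms and C3-F1 breaks. The neutral amine becomes a cation with four carbons on N8, and F1 ends up as free fluoride.

The forecaster reasoned that the ester group would dull the nucleophilicity of N8 somewhat. It thought of the carbon-fluorine bond as strong and of fluoride as a poor leaving group. The forecaster inferred a figure for the barrier from these points. The forecaster expected the two bond changes to be coupled. It expected the formation of N8-C3 to trail slightly behind the loosening of C3-F1, so that C3-F1 would change earlier. The forecaster assumed that the products would lie above the separated reactants in electronic energy. It concluded that the transition state should sit toward the product side and be late. The path was expected to run as one smooth stage with no intermediate.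

Now the path, from the reactant end to the product end. Barriers are counted from the complex of the two partners; the geometries were optimised in that medium too; unless something else is named they are given in electronic energy, in a conductor-like polarizable continuum model of acetonitrile, at B3LYP-D3(BJ)/ma-def2-SVP (with p functions on hydrogen). By bond order is meant the Wiberg bond order in the IAO basis, by charge the IAO charge.

The two bonds to follow are N8-C3 and C3-F1. 2% into the stretch of the path in which the bonds change, the electronic energy at B3LYP-D3(BJ)/ma-def2-SVP (with p functions on hydrogen) in a conductor-like polarizable continuum model of acetonitrile stands at 7.9 kcal/mol above the complex of the two partners; N8-C3 is 2.53 Å long (bond order 0.05), C3-F1 is 1.49 Å long (0.77).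

Where does the transition state lie? The transition state comes at 49% of the stretch of the path in which the bonds change. On that placing, the blind forecast that the transition state would be late does not hold: judged by how far the bond changes have come, the transition state is central.

How high is the climb to that point? In the calculation the climb comes out as a barrier of 23.2 kcal/mol in electronic energy above the complex of the two partners at B3LYP-D3(BJ)/ma-def2-SVP (with p functions on hydrogen) in a conductor-like polarizable continuum model of acetonitrile. Next to it stands a barrier of 29.4 kcal/mol in electronic energy above the complex of the two partners at ωB97M-V/def2-TZVP//B3LYP-D3(BJ)/ma-def2-SVP (with p functions on hydrogen) in a conductor-like polarizable continuum model of acetonitrile. The blind forecast of 28.0 kcal/mol for the barrier in electronic energy above the complex of the two partners at B3LYP-D3(BJ)/ma-def2-SVP (with p functions on hydrogen) in a conductor-like polarizable continuum model of acetonitrile lies 4.8 kcal/mol over the calculated value.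

Do N8-C3 and C3-F1 change together or one after the other? N8-C3 reaches half of its change at 56% of the stretch of the path in which the bonds change, and C3-F1 reaches half of its change at 41% of that stretch. Concerning the sequence, the blind forecast that C3-F1 would change before N8-C3 along the path has the numbers leaning in its favour: they put C3-F1 ahead, though not by enough on every measure for a firm call. The forecast that the path would run in one stage holds: the path runs in one stage.

Then come N8-C3 and C3-F1 once more, on the descent. 96% into the stretch of the path in which the bonds change, the electronic energy at B3LYP-D3(BJ)/ma-def2-SVP (with p functions on hydrogen) in a conductor-like polarizable continuum model of acetonitrile stands at 8.4 kcal/mol above the complex of the two partners; N8-C3 is 1.66 Å long (bond order 0.81), C3-F1 is 2.41 Å long (0.05). The point at 96% of that stretch is not the path's end: its energy stands 12.6 kcal/mol above the minimum at the product end of the path. The calculation gives a reaction energy of -4.2 kcal/mol in electronic energy between the minima at the two ends of the path at B3LYP-D3(BJ)/ma-def2-SVP (with p functions on hydrogen) in a conductor-like polarizable continuum model of acetonitrile.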